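Which bonds change in this step, and what barrier does the calculation give it?

In `C[Si](C)(C)[N:4]=[N+:1]=[N-:6].Brc1ccc([C:9]#[CH:8])cc1>>C[Si](C)(C)[n:4]1[n:1][n:6][cH:8][c:9]1-c1ccc(Br)cc1`, N4 of the azide `C[Si](C)(C)[N:4]=[N+:1]=[N-:6]` carries a trimethylsilyl group, and C9 of the alkyne `[CH:8]#[C:9]c1ccc(Br)cc1` carries a benzene ring with a bromine para to the alkyne. The other alkyne carbon, C8, carries a hydrogen, and the other terminal nitrogen, N6, carries no substituent. The middle nitrogen, N1, is bonded to N4 and N6 alone and bears the formal positive charge, while N6 bears the formal negative charge.

The step drawn here, read from left to right, is a 1,3-dipolar cycloaddition of an azide to an alkyne.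

Two bonds form: N4-C9 and N6-C8. In the azide, N4-N1 and N1-N6 are drawn as double bonds; in the product both are bonds of a ring. C9-C8 is a triple bond in the alkyne and a ring bond in the product. The product `C[Si](C)(C)[n:4]1[n:1][n:6][cH:8][c:9]1-c1ccc(Br)cc1` has a five-membered ring of N4, N1, N6, C8 and C9 in that order, closed by the bond from C9 to N4. It bears no formal charge. The silylated nitrogen and the aryl-bearing carbon are neighbours in that ring. At the saddle point the reacting atoms form a ring of five atoms.

Barriers are told in electronic energy, at B3LYP-D3(BJ)/def2-SVP; each barrier stands above the separated molecules; a solvent model enters by single points alone, on the geometries optimised in the gas phase. The barrier of this step is 16.6 kcal/mol in a conductor-like polarizable continuum model of acetonitrile, 15.6 kcal/mol in the SMD (solvation model based on density) continuum model of acetonitrile, and the shift is -1.0 kcal/mol. Taking the 465 counted steps of the class together, eight of ten shifts lie from -1.3 kcal/mol to -0.8 kcal/mol, around a median of -1.1 kcal/mol; this step, itself counted, lies within that span. Should a further step of the class come up, the class's rule gives that step's barrier in the SMD model of acetonitrile as the one in the conductor-like model of acetonitrile less 1.1 kcal/mol, plus or minus 0.3 kcal/mol, the span's greatest distance from the median; the margin is as wide as the shift scatters in the class and says nothing of a model's accuracy. Carried out on this step, the rule gives 16.6 kcal/mol less 1.1 kcal/mol, that is 15.5 kcal/mol; computed in the SMD model of acetonitrile, the barrier is 15.6 kcal/mol, a distance of 0.1 kcal/mol, inside the margin; without the 1.1 kcal/mol of the rule the gap is 1.0 kcal/mol.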